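Notes to self on the ring closure of `[H]/[N:8]=[NH+:7]\[C:9](C)=[N:5]/[CH-:6]O` to `C[C:9]1=[N:5][CH:6](O)[NH:8][NH:7]1`.

Bonds to be made and broken: as drawn, one bond is made, C6-N8 forms, and no bond is broken outright. What else has to shift can be read from the two drawings. N8-N7 is drawn double in the reactant and drops to a single bond in the product. The other two bonds in the reacting set are C6-N5 and C9-N5. The drawings put C6-N5 as single and C9-N5 as double on both sides, so I leave those two alone in these notes.

Reading the open chain: C6 is the carbon with the formal negative charge, and it carries the hydroxyl group and one hydrogen. It is bonded to N5, N5 is double-bonded to C9, C9 carries the methyl group and is bonded to N7. N7 has the formal positive charge and one hydrogen, and it is double-bonded to N8, which is the terminal nitrogen with its own hydrogen. So the chain runs C6, N5, C9, N7, N8, and joining its two ends gives a ring of five atoms. The reacting atoms at the transition state form that same ring of five. In the product the formal charges are gone, C6 has four single bonds, and both N7 and N8 are ring nitrogens with one hydrogen each.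

Questions to carry along the path. How long is C6-N8 at the points I look at, and what is its bond order there? Where in the stretch of bond change does the transition state lie? How high is the barrier? Does the path run in one go or with a stop on the way?

Conventions, once, so I do not mix things up later: bond orders are Wiberg bond orders in the IAO basis, and what follows is electronic energy at B3LYP-D3(BJ)/def2-SVP in the gas phase wherever nothing else is named, with each barrier counted from the minimum at the reactant end of the path.

Starting on the reactant side of the top, the thing to look at is the gap between the two chain ends, C6 and N8. The calculation gives this much: at 26% of the stretch of the path in which the bonds change the electronic energy at B3LYP-D3(BJ)/def2-SVP in the gas phase is 6.8 kcal/mol above the minimum at the reactant end of the path, with C6-N8 at 2.59 Å (bond order 0.25).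

Next question is where the top itself is. According to the calculation, the transition state lies at 35% of the stretch of the path in which the bonds change, and judged by how far the bond changes have come, the transition state is early.

The height of that top comes out of the calculation as a 7.2 kcal/mol barrier in electronic energy above the minimum at the reactant end of the path at B3LYP-D3(BJ)/def2-SVP in the gas phase. A single-point energy on the same geometries gives a 4.9 kcal/mol barrier in electronic energy above the minimum at the reactant end of the path at ωB97M-V/def2-TZVP//B3LYP-D3(BJ)/def2-SVP in the gas phase.

On the shape of the whole profile, the path runs in one stage.

How far along does the new bond reach its midpoint? The calculation says that C6-N8 is half changed at 59% of the stretch of the path in which the bonds change.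

Finally a look on the product side of the top, again at the C6 and N8 pair and at the energy, where the calculation finds that at 76% of the stretch of the path in which the bonds change the electronic energy at B3LYP-D3(BJ)/def2-SVP in the gas phase is -6.2 kcal/mol above the minimum at the reactant end of the path, with C6-N8 at 1.89 Å (bond order 0.70).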